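`COC(OC)C(C)(C)[c:2]1[n:6][s:5][c:9](=O)[o:7]1>>COC(OC)C(C)(C)[C:2]#[N+:6][S-:5].O=[C:9]=[O:7]`

`CCC(=O)C(C)(C)[c:2]1[n:6][s:5][c:9](=O)[o:7]1>>CCC(=O)C(C)(C)[C:2]#[N+:6][S-:5].O=[C:9]=[O:7]`

As drawn, from left to right, either reaction is a loss of carbon dioxide from a 1,3,4-oxathiazol-2-one to a nitrile sulfide.

One group is all that changes between the two structures: the dimethoxymethyl member has a dimethoxymethyl group, a carbon bearing one hydrogen and two methoxy groups, in the place where the propanoyl member has a propanoyl group, a ketone carbonyl carrying an ethyl group. Each reactant is built on a five-membered ring of two carbons, a nitrogen, a sulfur and an oxygen. Going round it: C2, N6, S5, C9, O7, and back to C2. C9 is the ring carbonyl carbon, with its own exocyclic oxygen. C2 holds the side chain, which starts at a quaternary carbon with two methyl groups. The changed group sits on that quaternary carbon, further off: one carbon removed from C2, and neither on nor next to a reacting atom. Two ring bonds break in both members, C2-O7 and S5-C9, and no new bond joins two atoms that were apart. In the products C2-N6 is drawn as a triple bond and C9-O7 as a double bond. The products are carbon dioxide, made of C9, O7 and the carbonyl oxygen, and the nitrile sulfide, whose chain ends in C2, N6 and S5, with a formal plus charge on N6 and a formal minus charge on S5.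

Both members' barriers are counted from the reactant at its lowest located minimum; the barriers are told at B3LYP-D3(BJ)/def2-SVP, in the gas phase, all of them; no lower barrier is named where the two lie within 1.0 kcal/mol; each structure is optimised at B3LYP-D3(BJ)/def2-SVP, and the harmonic frequencies are computed on it at the same level; to get the zero-point-corrected energy, the harmonic vibrations' zero-point energy is added to the electronic energy.

For the dimethoxymethyl member the barrier in electronic energy is 30.0 kcal/mol, for the propanoyl member it is 31.9 kcal/mol: the two lie 1.9 kcal/mol apart, and the dimethoxymethyl member has the lower barrier.

The dimethoxymethyl member's barrier stands at 28.1 kcal/mol and the propanoyl member's at 29.9 kcal/mol in the zero-point-corrected energy: the two lie 1.8 kcal/mol apart, and the dimethoxymethyl member has the lower barrier.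

The dimethoxymethyl member's barrier moves by -1.9 kcal/mol from electronic energy to the zero-point-corrected energy, the propanoyl member's by -2.0 kcal/mol; with its sign, as the propanoyl member's barrier less the dimethoxymethyl member's, the gap reads +1.9 kcal/mol and then +1.8 kcal/mol: a move of 0.1 kcal/mol.

With 189 pairs of 157 reactions of this class counted, the sizes of the moves have these medians: 2.1 kcal/mol for a barrier, 0.1 kcal/mol for a gap; for eight of ten gaps the move is 0.1 kcal/mol or less; the order that is called in electronic energy, in 73 pairs, stands in the zero-point-corrected energy in 69, is turned round in none and is too close to call in 4; this pair is one of those counted.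

Should a further pair of this class come up, carry the gap over from electronic energy to the zero-point-corrected energy unchanged and allow 0.1 kcal/mol, which covers eight cases of ten; the barriers themselves move at least twice as far: 2.1 kcal/mol in the median against 0.1 kcal/mol; none of these numbers says how accurate the harmonic treatment is.

With 0.1 kcal/mol, the move of this pair's gap lies within the 0.1 kcal/mol that eight of ten keep; the pair's order holds: the dimethoxymethyl member has the lower barrier in electronic energy and in the zero-point-corrected energy.

How often such an estimate holds was counted on some computed cases of the class; for further cases it may hold less often.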